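`C[C-:9]([CH:7]=[CH2:1])[N+:8]#[C:5]c1ccc([N+](=O)[O-])cc1`

C5 bears a phenyl ring with a nitro group in the para position and is drawn with a triple bond to N8, which carries a formal positive charge. N8 is bonded to C9, which carries a formal negative charge, a methyl group and a vinyl group; C7 is the inner carbon of that vinyl group and C1 its terminal methylene. The reaction as drawn is `C[C-:9]([CH:7]=[CH2:1])[N+:8]#[C:5]c1ccc([N+](=O)[O-])cc1>>C[C:9]1=[CH:7][CH2:1][C:5](c2ccc([N+](=O)[O-])cc2)=[N:8]1`. As drawn, from left to right, this step is a 1,5-electrocyclisation of a C-vinyl nitrile ylide. The new bond is C5-C1. C9-C7 rises to a double bond, C7-C1 drops to a single bond, and C5-N8 is drawn triple on the left and double on the right. The product holds a five-membered ring that contains nitrogen. How high is the barrier to this closure, and how many numbers can one saddle point carry under that name?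

A number needs its terms stated. Unless something else is named, an energy here is an electronic energy at ωB97M-V/def2-TZVP on geometries from B3LYP-D3(BJ)/def2-SVP in the gas phase and a barrier is counted from the reactant at its lowest located minimum. The closure has a barrier of 8.2 kcal/mol at ωB97M-V/def2-TZVP//B3LYP-D3(BJ)/def2-SVP in the gas phase, in electronic energy, above the reactant at its lowest located minimum.

What becomes of that figure when the kind of energy changes? Zero-point energy is the vibrational energy that a molecule retains even in its lowest vibrational state. With this term included, the step has a barrier of 7.7 kcal/mol at ωB97M-V/def2-TZVP//B3LYP-D3(BJ)/def2-SVP in the gas phase, in electronic energy with zero-point energy, above the reactant at its lowest located minimum. Enthalpy comes next, and the step has a barrier of 7.1 kcal/mol at ωB97M-V/def2-TZVP//B3LYP-D3(BJ)/def2-SVP in the gas phase, in enthalpy, above the reactant at its lowest located minimum. With the low modes treated after Grimme, the step has a barrier of 8.7 kcal/mol at ωB97M-V/def2-TZVP//B3LYP-D3(BJ)/def2-SVP in the gas phase, in free energy (low modes after Grimme, 1 atm), above the reactant at its lowest located minimum. The harmonic treatment with the other standard state gives a barrier of 9.2 kcal/mol at ωB97M-V/def2-TZVP//B3LYP-D3(BJ)/def2-SVP in the gas phase, in free energy (harmonic, 1 M), above the reactant at its lowest located minimum.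

What happens when the geometries stay and the method changes? With the saddle point and the minima on both sides kept as optimised at B3LYP-D3(BJ)/def2-SVP, the barrier in electronic energy above the reactant at its lowest located minimum in the gas phase comes to 12.1 kcal/mol at B3LYP-D3(BJ)/def2-SVP, 12.3 kcal/mol at B3LYP/6-31G(d), 10.4 kcal/mol at B3LYP-D3(BJ)/6-31G(d), 11.3 kcal/mol at M06-2X/6-31G(d) and 8.2 kcal/mol at ωB97M-V/def2-TZVP. Against the geometry's own level, one of these shifts can be named on its own: with B3LYP-D3(BJ)/def2-SVP as the reference, B3LYP-D3(BJ)/6-31G(d)//B3LYP-D3(BJ)/def2-SVP gives a barrier, counted from the reactant at its lowest located minimum, that is 1.7 kcal/mol lower, in electronic energy in the gas phase.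

Continuum solvent comes last, with one model for each of two solvents. For the first of them, going from the gas phase to the SMD (solvation model based on density) continuum model of acetonitrile at B3LYP-D3(BJ)/def2-SVP, in electronic energy, moves the barrier, counted from the reactant at its lowest located minimum, by 0.6 kcal/mol: the two values count as about the same. For the second, going from the gas phase to the SMD (solvation model based on density) continuum model of toluene at B3LYP-D3(BJ)/def2-SVP, in electronic energy, moves the barrier, counted from the reactant at its lowest located minimum, by 0.7 kcal/mol: the two values count as about the same.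

The step ends with a -55.4 kcal/mol reaction energy at ωB97M-V/def2-TZVP//B3LYP-D3(BJ)/def2-SVP in the gas phase, in electronic energy, between the minima at the two ends of the path. The path also carries a -45.6 kcal/mol reaction energy at B3LYP-D3(BJ)/def2-SVP in the gas phase, in electronic energy, between the minima at the two ends of the path.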